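Which bonds are new and which are gone in the step that joins a bromotetrazine and propyne? In `Br[c:5]1[n:8][n:7][cH:4][n:2][n:9]1` a bromine atom sits on C5 and a hydrogen atom on C4; C5 has N8 and N9 as ring neighbours, and C4 has N7 and N2. In `C[C:11]#[CH:10]` a methyl group sits on C11 and a hydrogen atom on C10, the two carbon atoms of the triple bond. The product is the bicycle `C[C:11]1=[CH:10][C@H:4]2[N:7]=[N:8][C@:5]1(Br)[N:9]=[N:2]2`. The step drawn here, read from left to right, is a Diels-Alder reaction of an azine with an alkyne.

The new bonds are C5-C11 and C4-C10: the methyl-bearing alkyne carbon binds the bromine-bearing ring carbon, and the hydrogen-bearing alkyne carbon binds the hydrogen-bearing ring carbon. No bond breaks. In the azine ring, C5-N8, C5-N9, C4-N7 and C4-N2 drop to single bonds, while N8-N7 and N9-N2 rise to double bonds. C11-C10 is triple in propyne and double in the product. C4 and C5 are now the two bridgeheads, each with four neighbours, and three bridges of two atoms each link them: N7 and N8, N2 and N9, C10 and C11. Both bridgeheads are drawn with a defined configuration.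

The geometries come from B3LYP-D3(BJ)/def2-SVP and stay the same at both levels; a reaction energy is the difference between the separate, relaxed molecules of the two sides; the comparison is of electronic energies in the gas phase. This step's reaction energy is -37.1 kcal/mol at M06-2X/def2-TZVP and -40.1 kcal/mol at ωB97M-V/def2-TZVP, a shift of -3.0 kcal/mol. For this class (182 counted steps), the same change of level shifts the reaction energy by -3.1 kcal/mol in the median, by -4.0 kcal/mol to -2.2 kcal/mol in eight of ten; this step, one of those counted, lies inside that span. As to a further step of the class, its reaction energy at M06-2X/def2-TZVP less 3.1 kcal/mol stands for the one at ωB97M-V/def2-TZVP, with a margin of 0.9 kcal/mol, as far as that span reaches from the median; it is the shift's spread that the margin measures: how near either level comes to the true value is another matter. This step by the rule: -37.1 kcal/mol less 3.1 kcal/mol comes to -40.2 kcal/mol; at ωB97M-V/def2-TZVP the calculation gives -40.1 kcal/mol; the two values lie 0.1 kcal/mol apart, inside the margin; the rule aside, 3.0 kcal/mol separates the value at M06-2X/def2-TZVP from the value at ωB97M-V/def2-TZVP.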